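What happens when this fluorinated alcohol meets this fluorinated ketone with nothing else present, and how high is the climb?

Let us start with the groups on the reacting atoms. In the alcohol `FC(F)[CH2:7][OH:1]`, C7 carries O1, which bears H1, and C7 also carries H7 and a difluoromethyl group. In the ketone `FC(F)(F)[C:9](c1ccccc1Cl)=[O:2]`, C9 is double-bonded to O2 and carries a trifluoromethyl group and a chlorinated benzene ring. The whole reaction as drawn is `FC(F)[CH2:7][OH:1].FC(F)(F)[C:9](c1ccccc1Cl)=[O:2]>>FC(F)[CH:7]=[O:1].FC(F)(F)[C@@H:9](c1ccccc1Cl)[OH:2]`.

As drawn, from left to right, this step is an uncatalysed transfer of two hydrogens from an alcohol to a carbonyl group.

Compare the two sides of the drawing. H7-C9 and H1-O2 form, while H7-C7 and O1-H1 break. C7-O1 rises to a double bond, and C9-O2 drops to a single bond. The two products are the aldehyde `O=CC(F)F` and the alcohol `O[C@H](c1ccccc1Cl)C(F)(F)F`.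

Now think through what the structures suggest, as the forecaster did. The forecaster expected one stage, with no intermediate along the way. The forecaster reasoned that the difluoromethyl group should hold H7 tightly on C7 and should make H1 easier to remove as a proton. It argued that the trifluoromethyl group and the chlorinated ring should make C9 a very willing hydride acceptor, and that they should leave O2 a poor proton acceptor until hydride had arrived. H7 should therefore move ahead of H1, which would cross only as negative charge gathered on O2. The forecaster pictured a transition state roughly midway between the two ends. The forecaster thought that the activated ketone should temper the barrier, and that the poor hydride donor should raise it again.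

With that in mind, we can walk along the path. Unless the sentence names something else, read every energy as electronic energy at B3LYP-D3(BJ)/def2-SVP in the gas phase and every barrier as measured from the complex of the two partners. The bond orders are of Wiberg's kind, in the IAO basis.

Where does the transition state lie? The transition state lies at 47% of the stretch of the path in which the bonds change.

Two values describe the climb to it. One is a barrier of 37.4 kcal/mol above the complex of the two partners, in electronic energy at ωB97M-V/def2-TZVP//B3LYP-D3(BJ)/def2-SVP in the gas phase. The other, on the path itself, is a barrier of 30.6 kcal/mol above the complex of the two partners, in electronic energy at B3LYP-D3(BJ)/def2-SVP in the gas phase. The blind forecast of 38.0 kcal/mol for the barrier in electronic energy above the complex of the two partners at B3LYP-D3(BJ)/def2-SVP in the gas phase proved 7.4 kcal/mol too high.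

Take the bonds around H7 and H1: 52% into the stretch of the path in which the bonds change, the electronic energy at B3LYP-D3(BJ)/def2-SVP in the gas phase stands at 28.8 kcal/mol above the complex of the two partners; H7-C9 is 1.26 Å long (bond order 0.59), H1-O2 is 1.07 Å long (0.58), H7-C7 is 1.44 Å long (0.32), O1-H1 is 1.32 Å long (0.29). As for the position of the transition state, the blind forecast that the transition state would be central holds: at the transition state the four forming and breaking bonds stand, on average, at 52% of their change in bond order; under 40% counts as early and over 60% as late, so it is central; the per cent of the stretch measures something else, the place on the way.

And the sequence of the bonds? The blind forecast that H7-C9 would change before H1-O2 along the path does not hold: along the path H1-O2 and H7-C9 change together. Along the path O1-H1 and H7-C7 change together.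

The blind forecast that the path would run in one stage holds: the path runs in one stage.

Now return to H7-C7 and O1-H1: 95% into the stretch of the path in which the bonds change, the electronic energy at B3LYP-D3(BJ)/def2-SVP in the gas phase stands at 14.6 kcal/mol above the complex of the two partners; H7-C9 is 1.11 Å long (bond order 0.85), H1-O2 is 0.98 Å long (0.78), H7-C7 is 1.85 Å long (0.06), O1-H1 is 1.73 Å long (0.08).

The path goes on beyond the point at 95% of that stretch: the energy there is still 14.7 kcal/mol above the minimum at the product end of the path. The step has a reaction energy of -0.1 kcal/mol between the minima at the two ends of the path, in electronic energy at B3LYP-D3(BJ)/def2-SVP in the gas phase.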